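Student: Which bonds change when this ylide meets this alkene, and how high is the barrier of the step?

Tutor: Take the drawing as it stands, `C/[N+:1]([CH2-:6])=[CH:8]\C#N.C[C:7](C)=[CH2:3]>>C[N:1]1[CH2:6][C:7](C)(C)[CH2:3][C@H:8]1C#N`: C8 carries a cyano group and one hydrogen, N1 carries a methyl group, and C7 carries two methyl groups. As drawn, from left to right, this step is a 1,3-dipolar cycloaddition of an azomethine ylide to an alkene. In the ylide, a chain of three atoms runs C6, N1, C8. C6 is a methylene end with a negative formal charge, N1 has a positive formal charge, and C8 is doubly bonded to N1. In the alkene, C7 is doubly bonded to C3, and C3 is a methylene end. Two bonds form. C8-C3 joins one end of the ylide chain to the methylene end of the alkene. C6-C7 joins the other end of the chain to the alkene carbon with the methyl groups. C3-C7 drops to a single bond. What is new in the product is a five-membered ring of N1, C6, C7, C3 and C8, and N1 and C6 carry formal charges of zero. C3 and C6 are ring methylene groups, C7 is a ring carbon bonded to four carbons, and C8 is a ring stereocentre as drawn.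

In this class two molecules meet at the saddle point; its barriers here are measured from the separated molecules, at B3LYP-D3(BJ)/def2-SVP, on that level's own geometries and harmonic frequencies, each gas ideal at 1 atm, 298.15 K. Three terms lead from the electronic barrier to the free energy of activation: zero-point energy, thermal enthalpy, and minus the temperature times the entropy, each as a change. This step has an electronic barrier of 2.5 kcal/mol; in free energy it stands at 16.7 kcal/mol: a correction of +14.2 kcal/mol. Two molecules become one unit at the saddle point, so free motion turns into vibration: the entropy term alone comes to +13.2 kcal/mol. The class is counted over 62 steps: their median correction is +14.4 kcal/mol, and four in five of them fall between +13.5 kcal/mol and +15.2 kcal/mol; the step told here lies inside that range. With 14.4 kcal/mol added, the electronic barrier met the barrier in free energy within 0.9 kcal/mol in at least four of five counted steps; the same serves for a further step of the class. This step's own sum, 16.9 kcal/mol, misses the computed 16.7 kcal/mol by 0.2 kcal/mol: inside the margin.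

How often such an estimate holds was counted on some computed cases of the class; for further cases it may hold less often.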